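On seeing `CO[C:2]([CH:3]=[CH2:9])=[CH2:5].FC[CH:8]=[O:7]>>CO[C:2]1=[CH:3][CH2:9][C@@H:8](CF)[O:7][CH2:5]1`, the forecaster thought of the methoxy group on C2. As drawn, from left to right, this step is a hetero-Diels-Alder reaction of a diene with a heterodienophile. Partner A is `[CH2:9]=[CH:3][C:2](=[CH2:5])OC`, which bears C2, C3, C5 and C9, and partner B is `[O:7]=[CH:8]CF`, which bears O7 and C8. The drawing has two bonds forming, C9-C8 and C5-O7, and a ring of six atoms closing in the product. C3-C2 rises to a double bond, while C9-C3, C2-C5 and C8-O7 each drop to a single bond.

Which carbon of partner A should be the active one? The forecaster reasoned that the methoxy group would push electron density through the diene and make C5 its most nucleophilic carbon. The forecaster expected the aldehyde carbon C8 to be the electron-poor site and O7 to take on negative charge. Natural polarity would then pair C5 with C8. The drawing pairs C5 with O7 and C9 with C8. The forecaster judged that this pairing would run against the favoured polarization and would forgo part of the push-pull matching.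

How would the two new bonds then compare? The forecaster expected quite asynchronous bond formation. C9-C8 should be the more advanced bond because C8 would receive density from the diene there. C5-O7 should lag and stay long at the transition state.

How high would the climb be, and where would the saddle point lie? The forecaster reasoned that the fluoromethyl group would withdraw electrons and help the aldehyde act as an acceptor. That help should lower the barrier somewhat. The mismatched pairing should add to it. The forecaster concluded that the transition state would be early because the step should be exothermic and the lagging bond should stay long.

Where do the two new bonds stand in the calculation? The optimised saddle point has C9-C8 at 1.98 Å at the transition state. The forecast of 2.10 Å for C9-C8 proved 0.12 Å too long, which counts as a hit. For the carbon-oxygen contact, the same structure has C5-O7 at 2.09 Å. The forecast of 2.50 Å for C5-O7 proved 0.41 Å too long. The finished ring has C9-C8 at 1.53 Å at the product end of the path and C5-O7 at 1.41 Å.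

For the next question, by bond order is meant the Wiberg bond order in the IAO basis, by charge the IAO charge, at B3LYP-D3(BJ)/def2-SVP. How far have the bonds come at the saddle point? Within partner A the calculation has C3-C2 with a bond order of 1.35 at the transition state, C9-C3 with a bond order of 1.41 and C2-C5 with a bond order of 1.42. In partner B it has C8-O7 with a bond order of 1.42. C9-C8 has made 50% of its change in bond order, and C5-O7 has made 34% of its change in bond order. The two forming bonds have made 42% of their change in bond order on average, alongside a synchronicity of 0.81 at the transition state. The blind forecast that the transition state would be early does not hold: the saddle point is central. The path has a single stage.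

What of the charge on the partners at the saddle point? In the calculation, partner A has given up 0.25 e of charge at the transition state, and partner B has taken up 0.25 e of charge at the transition state. Atom by atom, the path has -0.41 e on C5 at the reactant end of the path and -0.20 e on C5 at the transition state. Beside these stand -0.38 e on O7 at the reactant end of the path and -0.46 e on O7 at the transition state.

What does the step cost, and what does it release? Unless something else is named, an energy here is an electronic energy at ωB97M-V/def2-TZVP on geometries from B3LYP-D3(BJ)/def2-SVP in the gas phase and a barrier is counted from the separated molecules. This step's numbers are for its exo transition state, which lies above the endo one. From end to end the calculation gives a -29.5 kcal/mol reaction energy between the separate, relaxed molecules of the two sides, in electronic energy at ωB97M-V/def2-TZVP//B3LYP-D3(BJ)/def2-SVP in the gas phase. How is the climb made up? The 26.2 kcal/mol of electronic energy to distort partner A, the 16.4 kcal/mol of electronic energy to distort partner B and the electronic interaction energy of -20.5 kcal/mol between them add up to the barrier of 22.1 kcal/mol in electronic energy above the separated molecules at B3LYP-D3(BJ)/def2-SVP in the gas phase. The electronic distortion energy of partner B at B3LYP-D3(BJ)/def2-SVP in the gas phase, 16.4 kcal/mol, is smaller than that of partner A, 26.2 kcal/mol. The climb to the saddle point comes out as a barrier of 28.7 kcal/mol above the separated molecules, in electronic energy at ωB97M-V/def2-TZVP//B3LYP-D3(BJ)/def2-SVP in the gas phase. The blind forecast of 22.0 kcal/mol for the barrier in electronic energy above the separated molecules at ωB97M-V/def2-TZVP//B3LYP-D3(BJ)/def2-SVP in the gas phase proved 6.7 kcal/mol too low.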